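Which groups sit on or next to the reacting atoms in `CCS[C:8]([N-:1][N+:5]#[C:7]C)=[O:4]>>CCS[c:8]1[n:1][n:5][c:7](C)[o:4]1`?

As drawn, from left to right, this step is a ring closure of an N-acyl nitrile imine to a 1,3,4-oxadiazole.

In the reactant, C7 carries a methyl group. C8 carries an ethyl group through sulfur, and it also holds O4 by a double bond and N1 by a single bond. N1 and N5 carry no substituent: each is bonded only to the other and to its one carbon neighbour.

Where do the formal charges stand in the reactant? N5 bears a plus charge and N1, its direct neighbour, a minus charge, and the molecule as a whole is neutral. N5 is joined to C7 by a triple bond. The open chain runs from C7 through N5 and N1 to C8 and ends at O4, and as drawn C7 and O4 are not bonded.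

Which bonds change on the way to the product? C7-O4 forms, and it is the one new bond; no bond breaks. C8-O4 drops to a single bond. N1-C8 rises to a double bond. C7-N5 drops from a triple bond to a double bond. The bond between the two nitrogens is present on both sides.

What is new in the product? `CCS[c:8]1[n:1][n:5][c:7](C)[o:4]1` holds a five-membered ring of one oxygen, two nitrogens and two carbons. O4 now links C7 and C8, C7 keeps its methyl group, C8 keeps its ethyl group on sulfur, and N1 and N5 bear no formal charge.

On geometries from B3LYP-D3(BJ)/def2-SVP throughout: electronic energies in the gas phase, with barriers from the reactant at its lowest located minimum.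

From B3LYP-D3(BJ)/def2-SVP to B3LYP-D3(BJ)/def2-TZVP this step's barrier goes from 9.6 kcal/mol to 8.8 kcal/mol: by -0.8 kcal/mol.

Its class, 97 steps computed alike, has a median of -0.2 kcal/mol for that change, with eight of ten from -0.9 kcal/mol to -0.1 kcal/mol: this step lies inside that span.

The class's median move, -0.2 kcal/mol, is small: what counts on a next step of this class computed alike is the allowance: the barrier at B3LYP-D3(BJ)/def2-SVP with the median added came within 0.7 kcal/mol of the barrier at B3LYP-D3(BJ)/def2-TZVP in eight of ten or more of these steps.

For this step the sum is 9.4 kcal/mol and the barrier at B3LYP-D3(BJ)/def2-TZVP 8.8 kcal/mol: 0.6 kcal/mol apart, within the allowance; with nothing added the two barriers lie 0.8 kcal/mol apart; this step is one of the 97 steps counted.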